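Reading `C[C@H:6]1[C:8](=O)[CH:7]=[C:2]1c1ccc(Cl)cc1>>C/[CH:6]=[C:2](/c1ccc(Cl)cc1)[CH:7]=[C:8]=O` from the left, a para-chlorophenyl group sits on C2, a methyl group and one hydrogen on C6, one hydrogen on C7, and the ketone oxygen on C8. As drawn, from left to right, this step is an electrocyclic ring opening of a cyclobutenone to a vinylketene.

The reactant is a four-membered carbon ring that carries a ketone and one ring double bond. Going round it, C6 is joined to C8, C8 to C7, C7 to C2, and C2 back to C6, with the double bond between C7 and C2. C6 is the one stereocentre drawn. The product is an open chain, with the ketene unit at one end and the methyl group at the other. The bond that is gone is C8-C6, the link between the carbonyl carbon and the methyl-bearing carbon. The product side shows no new connection between atoms, only new bond orders. C8-C7 rises to a double bond, and C8 then carries two double bonds, one to C7 and one to oxygen. C7-C2 drops to a single bond. C2-C6 rises to a double bond, and C6 is no longer a stereocentre. Across this double bond the methyl group is drawn trans to the chlorophenyl group.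

Electronic energies in the gas phase are used throughout; by reaction energy is meant the difference between the reactant and the product, each at its lowest located minimum; only the level of the energy changes: the geometries are those of B3LYP-D3(BJ)/def2-SVP. For this step the calculation gives a reaction energy of 0.3 kcal/mol at B3LYP-D3(BJ)/def2-SVP and of 1.5 kcal/mol at ωB97M-V/def2-TZVP, a shift of +1.2 kcal/mol. For this class (919 counted steps), the shift has its median at +2.6 kcal/mol; +1.2 kcal/mol to +4.1 kcal/mol holds eight of ten; among those counted, this step lies at the lower end of that span. For a further step in this class, the class's rule gives its reaction energy at ωB97M-V/def2-TZVP as the one at B3LYP-D3(BJ)/def2-SVP plus 2.6 kcal/mol, usually to within 1.5 kcal/mol (how far the span above reaches from its median); that margin is on the change of level alone. For this step the rule yields 0.3 kcal/mol plus 2.6 kcal/mol, that is 2.9 kcal/mol; the value computed at ωB97M-V/def2-TZVP is 1.5 kcal/mol; 1.4 kcal/mol apart, inside the margin.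

How often such an estimate holds was counted on some computed cases of the class; for further cases it may hold less often.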